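Before anything is claimed, look at what is drawn. The first molecule, `C[C:3]#[N+:2][CH2-:7]`, has a chain of three reacting atoms: C7 is a methylene end with a formal negative charge, N2 stands in the middle with a formal positive charge, and C3 bears a methyl group. The second molecule, `CC[C:1]#[C:6]C`, is an alkyne: C1 bears an ethyl group and C6 bears a methyl group. What has to be settled is how these ends can pair up.

There are two ways. On path 1, `C[C:3]#[N+:2][CH2-:7].CC[C:1]#[C:6]C>>CC[C:1]1=[C:6](C)[C:3](C)=[N:2][CH2:7]1`, C3-C6 and C7-C1 form in the same step. On path 2, `C[C:3]#[N+:2][CH2-:7].CC[C:1]#[C:6]C>>CC[C:1]1=[C:6](C)[CH2:7][N:2]=[C:3]1C`, the pairing is swapped: C3-C1 and C7-C6 form. Each product as drawn holds a five-membered ring. The ring atoms are the same, and the two products differ in where the alkyl groups stand: on path 1 the ethyl-bearing C1 is bonded to the methylene C7, and on path 2 it is bonded to C3. Can an ethyl group and a methyl group tell these two paths apart?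

The forecaster reasoned that the two ends of the triple bond would be almost indistinguishable electronically. It thought that path 1 would keep the two larger groups apart. The forecaster argued that the ethyl group would be a marginally stronger donor at C1 and that this weak effect would pull the other way. The forecaster expected that both effects would be small and partly cancel, and that the two barriers would come out about the same.

Unless the sentence names something else, read every energy as electronic energy at ωB97M-V/def2-TZVP on geometries from B3LYP-D3(BJ)/def2-SVP in the gas phase and every barrier as measured from the separated molecules. The blind forecast that the two barriers would come out about the same holds: the barrier in electronic energy above the separated molecules at ωB97M-V/def2-TZVP//B3LYP-D3(BJ)/def2-SVP in the gas phase on path 2, 11.5 kcal/mol, and that on path 1, 11.5 kcal/mol, are about the same.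

What has to be known now is the geometry. How far have the new bonds come when each saddle point is reached? Bond orders are Wiberg bond orders in the IAO basis, at B3LYP-D3(BJ)/def2-SVP. On path 1 the calculation finds lengths of 2.46 Å for C3-C6 and 2.49 Å for C7-C1 at the transition state of path 1. C3-C6 stands at 19% of its change in bond order, and C7-C1 stands at 20% of its change in bond order. Does one of the two new bonds stand apart from the other here? At the transition state of path 1, C7-C1 and C3-C6 are about equally far along.

The same questions go to the other pairing. The optimised structure of path 2 has lengths of 2.44 Å for C3-C1 and 2.51 Å for C7-C6 at the transition state of path 2. C3-C1 stands at 19% of its change in bond order, and C7-C6 stands at 20% of its change in bond order. At the transition state of path 2, C7-C6 and C3-C1 are about equally far along. Where along the reaction coordinate do the two saddle points stand? The transition state is early in both paths.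

Can the two paths be separated by energy? The gap needs a figure of its own: the barrier in electronic energy above the separated molecules at ωB97M-V/def2-TZVP//B3LYP-D3(BJ)/def2-SVP in the gas phase of path 1 and that of path 2 lie 0.0 kcal/mol apart, which counts as about the same. Path 2 and path 1 lie too close to name a winner.

What, then, can still be told apart? The geometry of path 2 offers one contrast: C7-C6 at the transition state of path 2, 2.51 Å, is longer than C3-C1, 2.44 Å. And what of the two products, measured against the starting molecules? Here the calculation has this comparison to offer: the reaction energy in electronic energy between the separate, relaxed molecules of the two sides at ωB97M-V/def2-TZVP//B3LYP-D3(BJ)/def2-SVP in the gas phase on path 2, -94.7 kcal/mol, and that on path 1, -94.6 kcal/mol, are about the same. One further pair of barriers remains to be seen: the barrier in electronic energy above the separated molecules at B3LYP-D3(BJ)/def2-SVP in the gas phase on path 2, 8.9 kcal/mol, and that on path 1, 9.0 kcal/mol, are about the same.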